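`Br[c:2]1o[cH:4][cH:8][cH:9]1.C/[CH:1]=[CH:5]/C#N`

Look at the ring of atoms in which the bonds change: C1, C5, C2, C9, C8 and C4. At the saddle point these reacting atoms form a ring of six, and the approach is endo. Where do the atoms come from? Four of them, C2, C9, C8 and C4, belong to the bromofuran `Br[c:2]1[cH:9][cH:8][cH:4]o1`, with the bromine on C2 and the ring oxygen joining C2 to C4. The other two, C1 and C5, are the double bond of `C/[CH:1]=[CH:5]/C#N`, where C1 bears the methyl group and C5 bears the cyano group.

What has to happen on the way to `C[C@@H:1]1[C@H:4]2[CH:8]=[CH:9][C@:2](Br)(O2)[C@H:5]1C#N`? Two bonds form. C2-C5 forms, joining the bromine-bearing carbon to the cyano-bearing carbon. C4-C1 forms at the other end of the furan. Inside the furan, C2-C9 drops to a single bond, C8-C4 drops to a single bond, and C9-C8 rises to a double bond. Between the two alkene carbons, C5-C1 drops to a single bond. The oxygen stays bonded to C2 and C4 and becomes a bridge in the bicyclic product.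

Now you need energies, and you need a convention for them. Keep this in mind: what follows is electronic energy at B3LYP-D3(BJ)/def2-SVP in the gas phase wherever nothing else is named, with each barrier counted from the separated molecules. The saddle point and the minima on both sides were optimised at that level, and every other level is a single point on those structures.

How high is the barrier there, and what does the step give back? For the climb, the optimised structures yield a barrier in electronic energy above the separated molecules at B3LYP-D3(BJ)/def2-SVP in the gas phase that comes to 17.3 kcal/mol. Across the whole step you get a reaction energy of -9.8 kcal/mol in electronic energy between the separate, relaxed molecules of the two sides at B3LYP-D3(BJ)/def2-SVP in the gas phase.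

What do the other levels say of the same saddle point? Take the one with the related name next, which returns a barrier in electronic energy above the separated molecules at B3LYP/6-31G(d)//B3LYP-D3(BJ)/def2-SVP in the gas phase that comes to 26.3 kcal/mol. As for the shift, set against B3LYP-D3(BJ)/def2-SVP, B3LYP/6-31G(d)//B3LYP-D3(BJ)/def2-SVP raises the barrier, counted from the separated molecules, by 9.0 kcal/mol, both in electronic energy in the gas phase. Its companion number for the step is a reaction energy of -2.5 kcal/mol in electronic energy between the separate, relaxed molecules of the two sides at B3LYP/6-31G(d)//B3LYP-D3(BJ)/def2-SVP in the gas phase.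

Now change family and keep that basis set. Here the calculation finds a barrier in electronic energy above the separated molecules at M06-2X/6-31G(d)//B3LYP-D3(BJ)/def2-SVP in the gas phase that comes to 17.7 kcal/mol. Against the starting level, set against B3LYP-D3(BJ)/def2-SVP, M06-2X/6-31G(d)//B3LYP-D3(BJ)/def2-SVP moves the barrier, counted from the separated molecules, by 0.4 kcal/mol, which counts as about the same, both in electronic energy in the gas phase. For the step itself you read a reaction energy of -16.3 kcal/mol in electronic energy between the separate, relaxed molecules of the two sides at M06-2X/6-31G(d)//B3LYP-D3(BJ)/def2-SVP in the gas phase.

One level remains, and what does it give? You obtain a barrier in electronic energy above the separated molecules at M06-2X/def2-TZVP//B3LYP-D3(BJ)/def2-SVP in the gas phase that comes to 21.3 kcal/mol. Beside it stands a reaction energy of -10.9 kcal/mol in electronic energy between the separate, relaxed molecules of the two sides at M06-2X/def2-TZVP//B3LYP-D3(BJ)/def2-SVP in the gas phase. And the shift: set against B3LYP-D3(BJ)/def2-SVP, M06-2X/def2-TZVP//B3LYP-D3(BJ)/def2-SVP raises the barrier, counted from the separated molecules, by 4.0 kcal/mol, both in electronic energy in the gas phase.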